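Which bonds have to be made, and which broken, in `Clc1cccc(F)c1-c1[nH]cc(n1)-c1cnc(cc1)[C:4]#[CH:7].[N:6](C1CCCCC1)=[N+:8]=[N-:3]>>c1(cccc(c1-c1[nH]cc(n1)-c1cnc(cc1)-[c:4]1[n:6](C2CCCCC2)[n:8][n:3][cH:7]1)F)Cl`? C7-N3 and C4-N6 form, and as drawn nothing breaks. The drawing shows a cycloaddition of an azide to a terminal alkyne that gives the 1,5-triazole.

What sits on the reacting atoms? C7-C4 is the triple bond of the substrate, with a hydrogen on C7 and a pyridine ring on C4. In the cyclohexyl azide, N6 carries the cyclohexyl ring, N8 stands in the middle, and N3 is the terminal nitrogen, bonded to N8 alone. N6-N8 and N8-N3 are both drawn as double bonds. So the carbon with the hydrogen meets the terminal nitrogen, and the carbon with the pyridine ring meets the nitrogen with the cyclohexyl ring. The product carries a new five-membered ring.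

What has to be known next is the geometry of the saddle point. How far apart are the atoms of each new bond there, and does one pair stand closer than the other? C7-N3 at the saddle, 2.11 Å, is shorter than C4-N6, 2.16 Å. Beside those distances stand a C7-N3 distance of 1.35 Å at the product end and a C4-N6 distance of 1.36 Å at the product end.

How much bonding do the distances at the saddle point stand for, and what of the multiple bonds of the reactants? Wiberg bond orders and charges were computed with GFN2-xTB. The two new bonds carry a bond order of 0.29 for C7-N3 at the saddle point and a bond order of 0.22 for C4-N6. The multiple bonds show a bond order of 2.54 for C7-C4, a bond order of 1.50 for N6-N8 and a bond order of 2.05 for N8-N3.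

What remains is the energy: how high is this saddle point?

Behind both energies and geometries stands OrbMol v2, which is a neural network potential. The potential stands in for ωB97M-V/def2-TZVPD. A small network trained on similar steps at the potential's target DFT level corrected geometries and energies alike. Barriers are counted from the two partners' complex, as gas-phase electronic energy. The step has a barrier that comes to 24.1 kcal/mol. A single arrangement and conformer of the partners was followed, and a lower one may exist.

And the other side of the step? For the step as a whole the computation returns an energy change of -69.6 kcal/mol, from start to end of the path.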